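A: The forecaster could see two drawn structures, the list of bonds that change, the method and the medium. It saw no energy, no length and no frequency. The reactant is `[H]/N=[C:9]1\O[CH:8]=[C:5](C)\[C:3]1=N\[H]`, a five-membered ring with one oxygen, a methyl group on C5 and an imine group on each of C3 and C9.

B: And the product?

A: `[H]/N=[C:9]1\O[CH:8]1[C:5](C)=[C:3]=N`. C9-C8 forms and C9-C3 breaks. C9 stays on the oxygen, so a three-membered ring of C9, the oxygen and C8 closes. C5-C8 drops to a single bond, and C3 and C5 leave the ring as a chain of cumulated double bonds that ends in nitrogen.

B: What did the forecaster make of that?

A: The forecaster reasoned that the reactant has conjugation across the ring between the oxygen lone pair, the ring double bond and the two imine groups. It reasoned that the product gives this up for a small ring with an exocyclic double bond and for an energy-rich cumulene. The forecaster thought that the methyl group and the imine on C9 would help the shift only weakly.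

B: Where would that put the saddle point?

A: The forecaster concluded that the transition state should be late and should look like the product. C9-C8 was expected to be close to a stretched single bond, and C9-C3 was expected to be well broken. The barrier was expected to be very high for a rearrangement of the skeleton.

B: Then the geometry. What shape do the reacting atoms take?

A: At the transition state they form a ring of four atoms, and the path has a single stage. The optimised saddle point has a single imaginary frequency of 829i cm-1. The new bond stands there as C9-C8 at 1.73 Å at the transition state.

B: On that length, the forecast of 1.90 Å for C9-C8 is 0.17 Å longer than the calculated value. How long is the bond that opens?

A: It starts as C9-C3 at 1.51 Å at the reactant end of the path, and the saddle point has C9-C3 at 2.03 Å at the transition state. The forecast of 2.10 Å for C9-C3 is 0.07 Å longer than the calculated value and counts as a hit.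

B: How far have the two bonds come, counted by bond order?

A: A convention is needed here: bond orders are Wiberg bond orders in the IAO basis and charges are IAO charges, at B3LYP-D3(BJ)/def2-SVP. For the new bond, C9-C8 has made 57% of its change in bond order at the transition state, and for the opening one, C9-C3 has made 63% of its change in bond order. On average the two forming and breaking bonds stand at 60% of their change in bond order.

B: As to where the saddle point lies on the path, the blind forecast that the transition state would be late holds: the transition state is late. Now the energies. What is counted, and from where?

A: Unless something else is named, an energy here is an electronic energy at M06-2X/def2-TZVP on geometries from B3LYP-D3(BJ)/def2-SVP in the gas phase, and a barrier is counted from the minimum at the reactant end of the path. The two ends of the path are separated by a reaction energy in electronic energy between the minima at the two ends of the path at M06-2X/def2-TZVP//B3LYP-D3(BJ)/def2-SVP in the gas phase that comes to 43.5 kcal/mol.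

B: And the climb itself?

A: The calculation gives a barrier of 92.0 kcal/mol in electronic energy above the minimum at the reactant end of the path at M06-2X/def2-TZVP//B3LYP-D3(BJ)/def2-SVP in the gas phase.

B: The blind forecast of 58.0 kcal/mol for the barrier in electronic energy above the minimum at the reactant end of the path at M06-2X/def2-TZVP//B3LYP-D3(BJ)/def2-SVP in the gas phase lies 34.0 kcal/mol under the calculated value.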